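`C[C:6]1=[C:8](c2ccc(C#N)cc2)[O:3][C:1](=[O:4])[C:7]1=[O:10]`

A methyl group sits on C6 and a para-cyanophenyl group on C8 in the reaction as drawn: `C[C:6]1=[C:8](c2ccc(C#N)cc2)[O:3][C:1](=[O:4])[C:7]1=[O:10]>>C[C:6]([C:8](c1ccc(C#N)cc1)=[O:3])=[C:7]=[O:10].[C-:1]#[O+:4]`.

The step drawn here, read from left to right, is a loss of carbon monoxide from a furan-2,3-dione to an alpha-oxoketene.

What does the starting molecule look like? It is a five-membered ring with one oxygen atom in it. Its two carbonyl groups stand side by side, with O4 on C1 and O10 on C7, and a carbon-carbon double bond joins the two substituted ring carbons.

Which bonds are gone on the product side? O3-C1 breaks and C1-C7 breaks. These are the two ring bonds of C1, the carbonyl carbon attached to the ring oxygen O3.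

What becomes of C1 and O4? They make up `[C-:1]#[O+:4]`. C1-O4 rises to a triple bond, drawn with a formal negative charge on C1 and a formal positive charge on O4.

Which bonds are new? Every bond in the products joins two atoms that were already bonded in the reactant. What is new lies in the drawn bond orders of the opened chain. O3-C8 rises to a double bond, and C8 is now a ketone carbon. C6-C8 drops to a single bond. C7-C6 rises to a double bond.

What remains of the ring? The ring is open in `C[C:6](=[C:7]=[O:10])[C:8](=[O:3])c1ccc(C#N)cc1`, with a ketene unit running from C6 through C7 to O10 and the ketone oxygen O3 at the chain's other end.

In this class one molecule becomes two; each reaction energy is the difference between the separate, relaxed molecules of the two sides: what the product side has, less what the reactant side has; the geometries, the harmonic frequencies and the energies all come from one level, B3LYP-D3(BJ)/def2-SVP in the gas phase; each species counts as an ideal gas at 1 atm, 298.15 K.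

The electronic reaction energy of this step, 24.4 kcal/mol, becomes 8.8 kcal/mol in free energy: the correction amounts to -15.6 kcal/mol.

The entropy term alone comes to -12.9 kcal/mol: two molecules move and turn freely where one did, and what was vibration is now free motion; the remaining -2.7 kcal/mol of the correction comes from zero-point energy and thermal enthalpy.

Taking every class together, over 8,144 computed steps in which one molecule becomes two, none larger than 24 non-hydrogen atoms, -15.1 kcal/mol is the median correction, and from -17.1 kcal/mol to -13.3 kcal/mol lie four in five; a step of an unknown class can go by this: take 15.1 kcal/mol off its electronic reaction energy, give or take 2.0 kcal/mol. The margin is too narrow for some kinds of splitting, though, which take off about 18 kcal/mol.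

Among 350 counted steps of this class the median correction is -15.7 kcal/mol; -16.2 kcal/mol to -14.9 kcal/mol holds four in five; this step's own correction lies inside that range.

With the class known, take 15.7 kcal/mol off a further step's electronic reaction energy to get the one in free energy, with a margin of 0.8 kcal/mol (how far that range reaches from its median); the margins told here describe the correction's spread, not the reaction energy's accuracy.

For this step the coarser estimate is 9.3 kcal/mol, the computed value 8.8 kcal/mol: 0.5 kcal/mol away, inside the coarser rule's margin of 2.0 kcal/mol.

With the class's median instead, 24.4 kcal/mol less 15.7 kcal/mol makes 8.7 kcal/mol, 0.1 kcal/mol away from the computed 8.8 kcal/mol, inside the class's margin of 0.8 kcal/mol; the nearer estimate is the class's. For steps of this kind the more reliable ωB97M-V/def2-TZVP puts the electronic reaction energy about 8 kcal/mol lower than B3LYP-D3(BJ)/def2-SVP does, which would make it about +16 kcal/mol for this step.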